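We start with the groups on the reacting atoms in `CC(C)/[CH:1]=[S+:2]/[O-:4].Fc1cccc([C:9]#[CH:8])c1>>CC(C)[C@H:1]1[S:2][O:4][C:9](c2cccc(F)c2)=[CH:8]1`. On the left, C1 carries an isopropyl group and one hydrogen and is doubly bonded to S2, and S2 carries O4. S2 is drawn with a formal plus charge and O4 with a formal minus charge. In the other molecule, C9 carries a phenyl ring with a fluorine meta to the alkyne, while C8 carries one hydrogen. On the right, two bonds have formed, C1-C8 and O4-C9, and C1, S2, O4, C9 and C8 make a ring of five atoms. The formal charges are gone, C8-C9 is drawn double, and C1-S2 and S2-O4 are drawn single.

As drawn, from left to right, this step is a 1,3-dipolar cycloaddition of a sulfine (a thiocarbonyl oxide) to an alkyne.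

Let us take the forecaster's reasoning from these structures. The forecaster reasoned that a sulfine is a moderate dipole and that an alkyne is a less reactive partner than an activated alkene. It judged the two a weakly matched pair and expected a barrier to suit. The forecaster reasoned that the step should be strongly exothermic because two strong sigma bonds and a neutral ring replace an alkyne pi bond and a charge-separated dipole.

Before we write any energy, we fix our terms: energies are given in electronic energy at ωB97M-V/def2-TZVP//B3LYP-D3(BJ)/def2-SVP in the gas phase, unless something else is named, and a barrier is counted from the separated molecules. For the climb to the saddle point, the calculation has a barrier of 20.8 kcal/mol in electronic energy above the separated molecules at ωB97M-V/def2-TZVP//B3LYP-D3(BJ)/def2-SVP in the gas phase. The blind forecast of 20.0 kcal/mol for the barrier in electronic energy above the separated molecules at ωB97M-V/def2-TZVP//B3LYP-D3(BJ)/def2-SVP in the gas phase lies 0.8 kcal/mol under the calculated value and counts as a hit.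

Now we stay at this one saddle point and change the kind of energy. With zero-point energy we write a barrier of 21.4 kcal/mol in electronic energy with zero-point energy above the separated molecules at ωB97M-V/def2-TZVP//B3LYP-D3(BJ)/def2-SVP in the gas phase. Enthalpy comes next, with a barrier of 21.2 kcal/mol in enthalpy above the separated molecules at ωB97M-V/def2-TZVP//B3LYP-D3(BJ)/def2-SVP in the gas phase. The harmonic treatment of free energy brings us to a barrier of 33.4 kcal/mol in free energy (harmonic, 1 atm) above the separated molecules at ωB97M-V/def2-TZVP//B3LYP-D3(BJ)/def2-SVP in the gas phase. Changing the standard state, we reach a barrier of 31.5 kcal/mol in free energy (harmonic, 1 M) above the separated molecules at ωB97M-V/def2-TZVP//B3LYP-D3(BJ)/def2-SVP in the gas phase. The treatment of low modes after Grimme gives each vibration an entropy between that of a harmonic oscillator and that of a free rotor, the softer the vibration the nearer to the rotor, while zero-point energy and enthalpy stay harmonic. On that treatment the board shows a barrier of 35.1 kcal/mol in free energy (low modes after Grimme, 1 atm) above the separated molecules at ωB97M-V/def2-TZVP//B3LYP-D3(BJ)/def2-SVP in the gas phase. With the other standard state it shows a barrier of 33.2 kcal/mol in free energy (low modes after Grimme, 1 M) above the separated molecules at ωB97M-V/def2-TZVP//B3LYP-D3(BJ)/def2-SVP in the gas phase.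

Next we ask where the count begins. The two partners also form a complex, and from that minimum the calculation has a barrier of 26.8 kcal/mol in electronic energy above the complex of the two partners at ωB97M-V/def2-TZVP//B3LYP-D3(BJ)/def2-SVP in the gas phase. Counted from the complex of the two partners the barrier in electronic energy at B3LYP-D3(BJ)/def2-SVP in the gas phase is 9.2 kcal/mol higher than counted from the separated molecules. One caution: in a basis of this size each partner borrows the other's basis functions once the two are close, which lowers the complex and the transition state by a few kcal/mol against the separated molecules (basis-set superposition). In harmonic free energy the same starting point gives a barrier of 27.8 kcal/mol in free energy (harmonic, 1 atm) above the complex of the two partners at ωB97M-V/def2-TZVP//B3LYP-D3(BJ)/def2-SVP in the gas phase. With the low modes after Grimme it gives a barrier of 27.5 kcal/mol in free energy (low modes after Grimme, 1 atm) above the complex of the two partners at ωB97M-V/def2-TZVP//B3LYP-D3(BJ)/def2-SVP in the gas phase.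

Last, we turn to where the step leads. The separated sides show a reaction energy of -54.3 kcal/mol in electronic energy between the separate, relaxed molecules of the two sides at ωB97M-V/def2-TZVP//B3LYP-D3(BJ)/def2-SVP in the gas phase. The blind forecast of -40.0 kcal/mol for the reaction energy in electronic energy between the separate, relaxed molecules of the two sides at ωB97M-V/def2-TZVP//B3LYP-D3(BJ)/def2-SVP in the gas phase lies 14.3 kcal/mol over the calculated value. The path shows a reaction energy of -48.3 kcal/mol in electronic energy between the minima at the two ends of the path at ωB97M-V/def2-TZVP//B3LYP-D3(BJ)/def2-SVP in the gas phase. We also have a reaction energy of -58.1 kcal/mol in electronic energy between the minima at the two ends of the path at B3LYP-D3(BJ)/def2-SVP in the gas phase.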